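`[CH2:3]=[CH:4][CH:8]=[CH2:9].C1CC1[CH:7]=[O:1]>>C1CC1[C@@H:7]1[CH2:3][CH:4]=[CH:8][CH2:9][O:1]1`

`C/[CH:9]=[CH:8]/[CH:4]=[CH2:3].C1CC1[CH:7]=[O:1]>>C[C@H:9]1[CH:8]=[CH:4][CH2:3][C@@H:7](C2CC2)[O:1]1`

The two reactions shown share their class: either one, taken from left to right as drawn, is a hetero-Diels-Alder reaction of a diene with a heterodienophile.

Both members have the same partner on the left-hand side: an aldehyde whose carbon C7 carries a cyclopropyl group and is double-bonded to O1. The other partner is, in each case, a chain of four carbons, C3, C4, C8 and C9, drawn with double bonds C3-C4 and C8-C9. The right-hand side of each reaction holds one molecule, a six-membered ring running O1, C7, C3, C4, C8, C9 and back to O1. Two bonds are new on that side: C3-C7 forms between one chain end and the aldehyde carbon, and C9-O1 forms between the other chain end and the oxygen. C7-O1 drops to a single bond, as do C3-C4 and C8-C9, and C4-C8 rises to a double bond. The one group that is changed sits on C9, an atom whose bonds change, on both sides of the reaction. The hydrogen member has a hydrogen in that position, making C9 a methylene end of the chain and then a ring methylene bonded to O1. The methyl member has a methyl group there, on the chain end at the left and on the ring carbon bonded to O1 at the right.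

Both reaction energies are defined alike: the difference between the separate, relaxed molecules of the two sides, with the left-hand side subtracted; a difference of 1.0 kcal/mol or less is too close to call; above that, the lower reaction energy is the more negative or less positive one; the four numbers rest on the structures optimised at B3LYP-D3(BJ)/def2-SVP, on which the harmonic frequencies are computed at the same level; the level B3LYP-D3(BJ)/def2-SVP and the gas phase are common to the four reaction energies; a molecule's zero-point-corrected energy takes in, beside the electronic energy, the energy that its harmonic vibrations keep at absolute zero.

In electronic energy, -22.6 kcal/mol is computed as the reaction energy of the hydrogen member, -24.0 kcal/mol as that of the methyl member; the difference comes to 1.4 kcal/mol, and the lower value belongs to the methyl member.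

The reaction energies in the zero-point-corrected energy are -17.4 kcal/mol (the hydrogen member) and -18.7 kcal/mol (the methyl member), so that the methyl member lies 1.3 kcal/mol lower.

Run the methyl member's reaction forwards and the hydrogen member's backwards, on paper: the energy of that exchange is the methyl member's reaction energy less the hydrogen member's.

On going from electronic energy to the zero-point-corrected energy the reaction energy of the hydrogen member shifts by +5.2 kcal/mol, the one of the methyl member by +5.3 kcal/mol; that takes the difference from -1.4 kcal/mol to -1.3 kcal/mol: a change of 0.1 kcal/mol.

For 479 pairs from 470 reactions of the class, signs aside, the median is 5.2 kcal/mol for a reaction energy's shift and 0.2 kcal/mol for a difference's change, and 0.4 kcal/mol bounds the change in eight pairs out of ten; of 337 pairs with a lower member in electronic energy, that member is still the lower in the zero-point-corrected energy in 329, the other one in none, and the call is too close in 8; this pair is part of that count.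

Looking ahead to the next pair of this class, take the difference as it stands in electronic energy and use that value in the zero-point-corrected energy: eight pairs out of ten stay within 0.4 kcal/mol; in 329 of the 337 ranked pairs the lower member stays the same; for a single reaction energy the median shift is 5.2 kcal/mol, two times the difference's 0.2 kcal/mol or more; whether the harmonic treatment is right in itself, these counts do not say.

Carried over unchanged, this pair's difference would be off by 0.1 kcal/mol, within the 0.4 kcal/mol allowed; in electronic energy as in the zero-point-corrected energy, the lower reaction energy belongs to the methyl member.

How often such an estimate holds was counted on some computed cases of the class; for further cases it may hold less often.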